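`C/[N+:4]([CH2-:5])=[CH:7]\C.CO[CH:1]=[CH2:9]`

Let us start with the ring in which the bonds change: five atoms, running N4, C5, C9, C1, C7 and back to N4. Here is the whole step on the board: `C/[N+:4]([CH2-:5])=[CH:7]\C.CO[CH:1]=[CH2:9]>>CO[C@H:1]1[C@@H:7](C)[N:4](C)[CH2:5][CH2:9]1`. The step drawn here, read from left to right, is a 1,3-dipolar cycloaddition of an azomethine ylide to an alkene. Partner A is `[CH2-:5]/[N+:4](C)=[CH:7]/C`, which bears N4, C5 and C7, and partner B is `[CH2:9]=[CH:1]OC`, which bears C1 and C9.

Let us read the drawing slowly. N4 bears a formal plus and C5 a formal minus, and the product carries neither. N4 holds a methyl group, C7 holds another, and C1 holds the methoxy group, while C5 and C9 are plain methylene ends. Two bonds have to form, C7-C1 and C5-C9. C7-N4 drops to a single bond, and C1-C9 drops to a single bond. In the product, C1 and C7 are neighbouring stereocentres in the ring.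

That leaves us with open questions. Do both new bonds close at one stroke, or does one wait for the other? Which partner gives electrons? What does it cost to bend each partner into shape? We follow the endo saddle point, with the methoxy group as the reference.

How long are the new bonds there? The optimised structure has C7-C1 at 2.46 Å and C5-C9 at 2.49 Å at the transition state. In the product, the ring has C7-C1 at 1.55 Å at the product end of the path and C5-C9 at 1.56 Å.

We also need a yardstick for bonds: the bond orders are of Wiberg's kind, in the IAO basis and the charges are IAO charges, at B3LYP-D3(BJ)/def2-SVP. With it, the saddle point shows C7-C1 with a bond order of 0.23 at the transition state and C5-C9 with a bond order of 0.25. Among the bonds already present, we find C7-N4 with a bond order of 1.33, C5-N4 with a bond order of 1.32 and C1-C9 with a bond order of 1.65. How far have the new bonds come? The two forming bonds have made 22% of their change in bond order on average. Does one of them run ahead? At the transition state, C5-C9 and C7-C1 are about equally far along, and along the path C5-C9 and C7-C1 change together. The pair has a synchronicity of 0.96 at the transition state. Where does this point lie between the two ends? The saddle point is early, and the path has a single stage.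

Now for the electrons. Which way does charge move? Partner A has given up 0.14 e of charge at the transition state, and partner B has taken up 0.14 e of charge at the transition state. Turning to the frontier orbitals, the gap from the HOMO of partner A to the LUMO of partner B at B3LYP-D3(BJ)/def2-SVP, 4.6 eV, is smaller than the gap from the HOMO of partner B to the LUMO of partner A at B3LYP-D3(BJ)/def2-SVP, 6.3 eV.

Before we turn to energies, we fix the convention: unless something else is named, an energy here is an electronic energy at ωB97M-V/def2-TZVP on geometries from B3LYP-D3(BJ)/def2-SVP in the gas phase and a barrier is counted from the complex of the two partners. What does the bending cost? The electronic distortion energy of partner A at B3LYP-D3(BJ)/def2-SVP in the gas phase, 5.5 kcal/mol, is smaller than that of partner B, 8.3 kcal/mol. Against that cost stands an electronic interaction energy of -15.6 kcal/mol between the two distorted partners at the transition state at B3LYP-D3(BJ)/def2-SVP in the gas phase.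

How high is the climb? The calculation gives a barrier of 4.1 kcal/mol at ωB97M-V/def2-TZVP//B3LYP-D3(BJ)/def2-SVP in the gas phase, in electronic energy, above the complex of the two partners. And where does the step end? It closes, in the calculation, with a -67.7 kcal/mol reaction energy at ωB97M-V/def2-TZVP//B3LYP-D3(BJ)/def2-SVP in the gas phase, in electronic energy, between the minima at the two ends of the path.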